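Study notes, starting from the bonds to make and break in this scheme: `C/[N:2]=[N+:3](\C)[N-:8]c1cccc(Cl)c1.Br[C:1]#[CH:6]>>C[N:2]1[N:3](C)[N:8](c2cccc(Cl)c2)[C:1](Br)=[CH:6]1`. As drawn, from left to right, this step is a 1,3-dipolar cycloaddition of an azimine to an alkyne.

N2-C6 and N8-C1 are the two bonds that form, and neither exists in the reactants. N2-N3 drops to a single bond. C6-C1 goes from the triple bond of the alkyne to a double bond. No bond is drawn as breaking outright: all the atoms bonded to each other in the reactants stay bonded in the product.

Now the two molecules. The azimine is an open chain of three nitrogens, N2, N3 and N8. N2 sits at one end, carries a methyl group and is double-bonded to N3. N3 is the central nitrogen; it carries the second methyl group and the formal positive charge. N8 sits at the other end, with the formal negative charge and a phenyl ring that has chlorine meta to the attachment point. The two chain ends are the atoms that take up new bonds.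

The partner is a terminal alkyne of two carbons: C1 carries bromine and C6 carries hydrogen. The pairing as drawn is specific. N2, the methyl-bearing end, meets C6, the hydrogen-bearing carbon. N8, the aryl-bearing end, meets C1, the bromine-bearing carbon.

What is new in the product is a five-membered ring of N2, N3, N8, C1 and C6, with its one double bond between the two carbons and both formal charges gone.

Barriers from the separated molecules, in electronic energy, in the gas phase, on geometries optimised at B3LYP-D3(BJ)/def2-SVP. Between B3LYP/def2-SVP and B3LYP-D3(BJ)/def2-SVP this step's barrier moves by -9.1 kcal/mol: from 17.3 kcal/mol to 8.2 kcal/mol. That move has a median of -8.8 kcal/mol in its class (255 steps computed alike) and runs from -10.2 kcal/mol to -7.4 kcal/mol in eight of ten: this step lies inside that span. For a next step of this class computed alike: add the class's median to the barrier at B3LYP/def2-SVP and allow for 1.4 kcal/mol: so near the sum came to the barrier at B3LYP-D3(BJ)/def2-SVP in eight of ten or more of these steps. This step's own sum, 8.5 kcal/mol, misses its barrier at B3LYP-D3(BJ)/def2-SVP by 0.3 kcal/mol: within the allowance.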